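The bonds to be broken and made in `CC(C)(C)Oc1cccc(-[c:2]2[n:4][s:3][c:8](=O)[o:9]2)c1>>CC(C)(C)Oc1cccc([C:2]#[N+:4][S-:3])c1.O=[C:8]=[O:9]` all lie in the heterocycle: C2-O9 and S3-C8 break, C8-O9 rises to a double bond, and C2-N4 ends as the triple bond of the product. No pair of atoms gains a bond that it lacked in the reactant; what is made here is bond order, on two links that already exist. Read around the reactant `CC(C)(C)Oc1cccc(-[c:2]2[n:4][s:3][c:8](=O)[o:9]2)c1`, the five-membered ring runs C2, N4, S3, C8, O9 and back to C2. C2 carries the aryl ring, and C8 is a carbonyl carbon whose exocyclic oxygen bears no label and stays double-bonded to it on both sides of the arrow. C2-O9 and S3-C8 are the only two links between the parts that separate, so cutting them opens the ring and leaves two fragments. The fragment around C8 holds both oxygens and is carbon dioxide, `O=[C:8]=[O:9]`, drawn with two double bonds at C8. The other fragment is the nitrile sulfide `CC(C)(C)Oc1cccc([C:2]#[N+:4][S-:3])c1`: C2 is triple-bonded to N4, and N4 remains joined to S3, with a formal positive charge on N4 and a formal negative charge on S3. These two formal charges cancel, and that fragment is neutral overall, as is the reactant. The aryl ring stays bonded to C2 throughout, and its tert-butoxy group, meta to that link, has no bond on the list of changes. One molecule enters and two leave, so no second reagent takes part. How high is the barrier on the way from the closed ring to the two fragments?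

Energies are electronic, at B3LYP-D3(BJ)/def2-SVP; the barrier is counted from the minimum at the reactant end of the path; each number in a solvent rests on single points at the gas-phase geometries and is set against the gas phase; 0.5 kcal/mol or less counts as about the same. For the opening of the ring, the calculation arrives at a barrier of 32.4 kcal/mol in the gas phase. With the conductor-like model, acetonitrile lowers the barrier by 0.7 kcal/mol; toluene lowers it by 0.3 kcal/mol: the second counts as about the same as in the gas phase. With SMD, acetonitrile lowers the barrier by 1.0 kcal/mol; toluene lowers it by 0.7 kcal/mol. For each solvent the two continuum models, the conductor-like one and SMD, give barriers within 0.5 kcal/mol of each other. By charge is meant the IAO charge. The labelled atoms are C2, N4, S3, C8 and O9, the atoms of the ring as drawn, and at them C2-O9 and S3-C8 break, C8-O9 rises to a double bond and C2-N4 ends as a triple bond. The labelled atoms bear 0.17 e less charge, whatever its sign, at the transition state than at the reactant end of the path. Of every 100 steps computed alike whose labelled atoms bear over 0.10 e less charge, signs aside, at the transition state, acetonitrile in the conductor-like model lowers the barrier in 31, leaves it about the same in 35 and raises it in 34: this step is one of the 31 with the lower barrier; in SMD acetonitrile lowers this step's barrier. With the geometries unchanged, a better level, ωB97M-V/def2-TZVP, gives this step a gas-phase barrier of 39.7 kcal/mol.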